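Question: for the loss of dinitrogen from `[N-]=[N+]=NC(=O)c1cc(F)cc(F)c1`, describe how the bonds change along the computed path, where the transition state lies and how high the barrier is.

Start with the structures as drawn. In the labelled reactant `O=[C:4]([N:9]=[N+:8]=[N-:1])[c:6]1cc(F)cc(F)c1` the carbonyl carbon C4 carries three things: its oxygen, the ring carbon C6 of a benzene ring with two fluorine substituents, and the nitrogen N9. N9 is the inner end of a chain of three nitrogen atoms, N9, N8 and N1, in which N8 is drawn with a positive and N1 with a negative formal charge. The products are `[N:1]#[N:8]`, made of N8 and N1, and `O=[C:4]=[N:9][c:6]1cc(F)cc(F)c1`, in which the ring carbon C6 sits on N9 and C4 is left between oxygen and nitrogen with two double bonds.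

From this the list of changes can be read off. N9-N8 breaks and sets the two outer nitrogen atoms free. C6-C4 breaks, and C6-N9 forms, so the ring moves from carbon to the neighbouring nitrogen. C4-N9 rises to a double bond, and N8-N1 to a triple bond. Three questions are open. Does the nitrogen molecule leave while the ring moves, or does one event come ahead of the other? Where on the path does the transition state lie? How high is the barrier?

Two conventions are needed for the walk along the path. On the bonding side, the charges are IAO charges and the bond orders are of Wiberg's kind, in the IAO basis. On the energy side, what follows is electronic energy at B3LYP-D3(BJ)/def2-SVP in the gas phase wherever nothing else is named, with each barrier counted from the minimum at the reactant end of the path.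

Look at the reactant end, with an eye on the distance from the ring carbon to N9 and on the link between N9 and N8: at 2% of the stretch of the path in which the bonds change the electronic energy at B3LYP-D3(BJ)/def2-SVP in the gas phase is 17.8 kcal/mol above the minimum at the reactant end of the path, with C6-N9 at 2.35 Å (bond order 0.02), C6-C4 at 1.52 Å (0.93), N9-N8 at 1.36 Å (1.29).

The next thing to locate is the top of the profile. In the calculation the transition state comes at 23% of the stretch of the path in which the bonds change, and judged by how far the bond changes have come, the transition state is early. What do the three bonds look like there? The optimised saddle point is the place where at 23% of the stretch of the path in which the bonds change the electronic energy at B3LYP-D3(BJ)/def2-SVP in the gas phase is 41.3 kcal/mol above the minimum at the reactant end of the path, with C6-N9 at 2.11 Å (bond order 0.18), C6-C4 at 1.56 Å (0.79), N9-N8 at 1.78 Å (0.50). The climb to it comes out as a 41.3 kcal/mol barrier in electronic energy above the minimum at the reactant end of the path at B3LYP-D3(BJ)/def2-SVP in the gas phase. A single-point energy on the same geometries gives a 32.0 kcal/mol barrier in electronic energy above the minimum at the reactant end of the path at ωB97M-V/def2-TZVP//B3LYP-D3(BJ)/def2-SVP in the gas phase.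

Now the question of sequence. For the departure of nitrogen against the arrival of the ring, along the path C6-N9 lags behind N9-N8. For the departure of nitrogen against the release of the ring from the carbonyl carbon, along the path N9-N8 changes before C6-C4. As to intermediates, the path has a single stage.

What remains is the product end, where the points of interest are the position of the ring on nitrogen and the separation of the nitrogen molecule: at 97% of the stretch of the path in which the bonds change the electronic energy at B3LYP-D3(BJ)/def2-SVP in the gas phase is 29.5 kcal/mol below the minimum at the reactant end of the path, with C6-N9 at 1.43 Å (bond order 0.96), C6-C4 at 2.12 Å (0.05), N9-N8 at 2.69 Å (0.01).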